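In `C[C:9]1=[CH:7][CH:8]=[C:1](c2ccncc2)[CH2:10][S:6](=O)(=O)[CH2:4]1>>C[C:9](/[CH:7]=[CH:8]\[C:1](c1ccncc1)=[CH2:10])=[CH2:4].O=[S:6]=O` two bonds have to break, C10-S6 and C4-S6, and C10-C1 and C9-C4 each rise to a double bond. The step drawn here, read from left to right, is a cheletropic loss of sulfur dioxide from a 2,7-dihydrothiepine 1,1-dioxide to a hexa-1,3,5-triene whose middle double bond is cis along the chain. The reactant `C[C:9]1=[CH:7][CH:8]=[C:1](c2ccncc2)[CH2:10][S:6](=O)(=O)[CH2:4]1` is a seven-membered ring of six carbons and one sulfur, read round as S6, C4, C9, C7, C8, C1, C10 and back to S6. S6 carries two oxygens, each doubly bonded, and has C4 and C10 as its ring neighbours. C4 and C10 are methylene carbons, each with two hydrogens. The ring holds two double bonds, C9-C7 and C8-C1, joined through the single bond C8-C7. C9 carries a methyl group, and C1 carries a pyridine ring, attached through the ring carbon opposite the ring nitrogen; C7 and C8 each carry one hydrogen. On the way to the products, C1-C8 and C7-C9 each drop to a single bond, and C8-C7 rises to a double bond. The sulfur leaves as `O=S=O`, with both its oxygens and with no bond to carbon. What is new in the organic product `[CH2:4]=[C:9](C)/[CH:7]=[CH:8]\[C:1](=[CH2:10])c1ccncc1` is the open chain: C4 and C10 each end it as a terminal methylene carbon, doubly bonded to C9 and to C1 respectively. Electronic energies in the gas phase, barriers from the reactant at its lowest located minimum; both levels on geometries from B3LYP-D3(BJ)/def2-SVP. The barrier of this step: 37.1 kcal/mol at M06-2X/def2-TZVP; 39.7 kcal/mol at ωB97M-V/def2-TZVP; the move, +2.6 kcal/mol. Its class, 109 steps computed alike, has a median of +2.7 kcal/mol for that change, with eight of ten from +2.5 kcal/mol to +3.0 kcal/mol: this step lies inside that span. For a next step computed alike expect the barrier at ωB97M-V/def2-TZVP within 0.3 kcal/mol of its barrier at M06-2X/def2-TZVP plus the class's median: of the steps counted, eight of ten or more bear that out. With nothing added this step's barriers at M06-2X/def2-TZVP and at ωB97M-V/def2-TZVP lie 2.6 kcal/mol apart; adding the median gives 39.8 kcal/mol and leaves 0.1 kcal/mol: within the allowance. This step is one of the 109 steps counted.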